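A: The forecaster's first thought was that the reactant would be a bicyclic frame with two nitrogen bridges. The step as drawn: `COC(=O)[C@H]1[C@H](C(C)=O)[C@@:8]2(C)[N:3]=[N:7][C@@H:6]1[N:9]=[N:4]2>>COC(=O)[C@H]1[C@H](C(C)=O)[C:8](C)=[N:3][N:7]=[CH:6]1.[N:9]#[N:4]`.

A: As drawn, from left to right, this step is a retro-Diels-Alder loss of dinitrogen from the bicyclic adduct of an azine and an alkene.

B: Read the left side for me.

A: C8 and C6 are the bridgeheads. Three bridges join them: N3 and N7 in one, N4 and N9 in another, two saturated carbons in the third. C8 bears a methyl group and C6 a hydrogen. The saturated carbon beside C8 bears the acetyl group, and the one beside C6 bears the ester group.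

B: What has to change?

A: C8-N4 and N9-C6 break, and the N4 and N9 pair leaves as dinitrogen, with N4-N9 rising to a triple bond. In the six-membered ring that stays, C8-N3 rises to a double bond, C6-N7 rises to a double bond, and N7-N3 drops to a single bond.

B: Where did the forecaster place the transition state?

A: The forecaster reasoned that the formation of dinitrogen would supply a large driving force. It concluded that the transition state should come early.

B: And the two breaking bonds?

A: The forecaster expected both to stretch, with some asymmetry. It reasoned that C8, with its methyl group, would hold the weaker bond. C8-N4 should therefore run longer than N9-C6.

B: The barrier?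

A: The forecaster judged the barrier from the bicyclic frame and the loss of dinitrogen.

B: Now the calculation. Take the bond at C8.

A: The optimised structures have C8-N4 measuring 1.49 Å at the reactant end of the path and C8-N4 measuring 1.83 Å at the transition state. The forecast of 2.05 Å for C8-N4 is 0.22 Å longer than the calculated value.

B: And the bond at C6?

A: Here the calculation has N9-C6 measuring 1.47 Å at the reactant end of the path and N9-C6 measuring 1.79 Å at the transition state. The forecast of 1.97 Å for N9-C6 is 0.18 Å longer than the calculated value. Side by side, N9-C6 at the transition state, 1.79 Å, is shorter than C8-N4, 1.83 Å. For what comes next, by bond order is meant the Wiberg bond order in the IAO basis, by charge the IAO charge, at B3LYP-D3(BJ)/def2-SVP.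

B: What do the bond orders say at the saddle point?

A: The two departing links carry a C8-N4 bond order of 0.55 at the transition state and an N9-C6 bond order of 0.58. The ring bonds stand at a C8-N3 bond order of 1.25, a C6-N7 bond order of 1.27 and an N7-N3 bond order of 1.55. The leaving pair shows an N4-N9 bond order of 2.34.

B: How far has each breaking bond come?

A: C8-N4 has made 43% of its change in bond order, and N9-C6 has made 40% of its change in bond order. The two breaking bonds have made 42% of their change in bond order on average. The blind forecast that the transition state would be early does not hold: this is a central transition state.

B: What does the motion over the saddle look like?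

A: The optimised saddle point has a single imaginary frequency of 526i cm-1, and of the stretching of the two breaking bonds in the imaginary mode, C8-N4 makes up 50%. The structure shows a synchronicity of 0.97 at the transition state. The path runs in one stage, and along the path C8-N4 and N9-C6 change together.

B: Then the energies. How high is the pass?

A: Barriers are counted from the minimum at the reactant end of the path; unless something else is named they are given in free energy (low modes after Grimme, 1 M), in the gas phase, at ωB97M-V/def2-TZVP//B3LYP-D3(BJ)/def2-SVP. For the step as a whole, the calculation arrives at a reaction energy in free energy (low modes after Grimme, 1 M) between the minima at the two ends of the path at ωB97M-V/def2-TZVP//B3LYP-D3(BJ)/def2-SVP in the gas phase that comes to -46.4 kcal/mol. On the way, the path has to cross a 10.1 kcal/mol barrier in free energy (low modes after Grimme, 1 M) above the minimum at the reactant end of the path at ωB97M-V/def2-TZVP//B3LYP-D3(BJ)/def2-SVP in the gas phase. The blind forecast of 22.0 kcal/mol for the barrier in free energy (low modes after Grimme, 1 M) above the minimum at the reactant end of the path at ωB97M-V/def2-TZVP//B3LYP-D3(BJ)/def2-SVP in the gas phase lies 11.9 kcal/mol over the calculated value.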